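All the forecaster had to go on was the drawing: the structures, the bonds that change, the level and the medium. Not one number from the calculation reached it, neither an energy nor a distance. The step as drawn is `C[S@@:3](=[O:8])[C:7](C)(C)[CH2:4]C1CC1>>C[S:3][OH:8].C[C:7](C)=[CH:4]C1CC1`.

As drawn, from left to right, this step is a sulfoxide syn elimination.

Reading the left side atom by atom, S3 carries a methyl group and O8, and it is bonded to C7. C7 bears two methyl groups and is joined to C4. C4 carries the cyclopropyl ring and H4. On the right side, H4 has moved onto O8, and the sulfur fragment has parted from the carbon skeleton. The bond H4-O8 forms, H4-C4 breaks and C7-S3 breaks, while C4-C7 rises to a double bond and S3-O8 drops to a single bond.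

From these structures the forecaster reasoned toward a barrier. The two methyl groups on C7 should stabilise the developing double bond fairly well. The cyclopropyl group on C4 might also donate a little into it. Both effects should bring the barrier down somewhat compared with an unsubstituted case, and the forecaster settled on a single figure from that.

The forecaster then thought about the energy of the whole step. It reasoned that the step would be uphill or close to level, since a carbon-sulfur bond is lost and the sulfur product would be a weak one. The forecaster concluded that the transition state would be late. For the moving hydrogen, the forecaster pictured H4 roughly midway between C4 and O8, and it expected a definite length for each of the two bonds to H4.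

Now to the height of the climb: unless something else is named, an energy here is an electronic energy at ωB97M-V/def2-TZVP on geometries from B3LYP-D3(BJ)/def2-SVP in the gas phase and a barrier is counted from the minimum at the reactant end of the path. For this step the calculation gives a barrier that comes to 33.0 kcal/mol in electronic energy above the minimum at the reactant end of the path at ωB97M-V/def2-TZVP//B3LYP-D3(BJ)/def2-SVP in the gas phase.

The blind forecast of 28.0 kcal/mol for the barrier in electronic energy above the minimum at the reactant end of the path at ωB97M-V/def2-TZVP//B3LYP-D3(BJ)/def2-SVP in the gas phase turned out 5.0 kcal/mol too low.

Taken from end to end, the step has a 7.7 kcal/mol reaction energy in electronic energy between the minima at the two ends of the path at ωB97M-V/def2-TZVP//B3LYP-D3(BJ)/def2-SVP in the gas phase.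

The top of the climb is a true saddle point, with a single imaginary frequency of 939i cm-1. Of the stretching of the three forming and breaking bonds in the imaginary mode, H4-O8 makes up 53%. Beside that, of the stretching of the three forming and breaking bonds in the imaginary mode, H4-C4 makes up 46%. As for the bond to sulfur, of the stretching of the three forming and breaking bonds in the imaginary mode, C7-S3 makes up 1%.

Next comes the geometry around the moving hydrogen. H4 begins on carbon, with H4-C4 at 1.10 Å at the reactant end of the path. The calculation then has H4-C4 at 1.31 Å at the transition state.

The forecast of 1.36 Å for H4-C4 turned out 0.05 Å too long, which counts as a hit.

On the oxygen side, the structure has H4-O8 at 1.30 Å.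

The forecast of 1.24 Å for H4-O8 turned out 0.06 Å too short, which counts as a hit.

That oxygen bond finishes with H4-O8 at 0.98 Å at the product end of the path. For the third bond the path holds C7-S3 at 1.91 Å at the reactant end of the path, then C7-S3 at 2.53 Å at the transition state. The same structure has an angle H4-C4-C7-S3 of -6° at the transition state.

Turning to the electrons, the charges are IAO charges and the bond orders are of Wiberg's kind, in the IAO basis, at B3LYP-D3(BJ)/def2-SVP. Sulfur carries 0.99 e on S3 at the reactant end of the path, then 0.57 e on S3 at the transition state. Its oxygen partner carries -0.88 e on O8 at the reactant end of the path, then -0.71 e on O8 at the transition state. The moving hydrogen carries 0.14 e on H4 at the reactant end of the path, then 0.23 e on H4 at the transition state.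

The saddle point has a bond order of 0.39 for H4-O8, a bond order of 0.50 for H4-C4 and a bond order of 0.34 for C7-S3. The carbon skeleton adds a bond order of 1.31 for C4-C7.

How far has each bond come? H4-O8 has covered 46% of the way to its product bond order. Across H4, H4-C4 has covered 48% of the way to its product bond order. For the bond to sulfur, C7-S3 has covered 58% of the way to its product bond order. Along the path H4-C4 and H4-O8 change together, and along the path the bonds change in one stage. Over the whole set, the three forming and breaking bonds have made 51% of their change in bond order on average at the transition state, with a synchronicity of 0.93 at the transition state.

The blind forecast that the transition state would be late does not hold: the transition state is central.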